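Start with the groups on and next to the reacting atoms, and keep the drawn reaction in front of you: `[CH:8]#[N+:6][NH-:3].C/[CH:7]=[CH:1]/C#N>>C[C@@H:7]1[CH:8]=[N:6][NH:3][C@H:1]1C#N`. As drawn, from left to right, this step is a 1,3-dipolar cycloaddition of a nitrile imine to an alkene.

Take `[CH:8]#[N+:6][NH-:3]` to begin with. What does it carry? One hydrogen on C8, one hydrogen on N3, and no other group on any of its atoms. C8 and N3 are the two ends of a chain of three atoms, with N6 in the middle. C8 is joined to N6 by a triple bond, and N6 is joined to N3 by a single bond. N6 bears a formal positive charge, and N3 bears a formal negative charge.

Now turn to `C/[CH:7]=[CH:1]/C#N`. Here C7 and C1 are joined by a double bond, with the two groups drawn trans across it. What sits on each carbon? C7 bears a methyl group and one hydrogen, and C1 bears a cyano group and one hydrogen.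

Which atoms meet? The labels tell you. The carbon end of the chain joins the carbon with the methyl group, so the new bond C8-C7 forms. The nitrogen end joins the carbon with the cyano group, so the new bond N3-C1 forms. That makes two bonds that form, and none that breaks. C7-C1 drops to a single bond, and C8-N6 drops to a double bond.

What is new in `C[C@@H:7]1[CH:8]=[N:6][NH:3][C@H:1]1C#N`? It has a five-membered ring, and it has no formal charges. C8 keeps its hydrogen and N3 keeps its hydrogen, while C7 and C1 are now stereocentres that still hold the methyl group and the cyano group.

B3LYP-D3(BJ)/def2-SVP, gas phase, for energies, geometries and harmonic frequencies alike; in this class two molecules meet at the saddle point, and both barriers count from the separated molecules.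

The energy that vibrations keep at absolute zero, the zero-point energy, differs between starting point and saddle point: that difference is added.

This reaction's barrier: 2.4 kcal/mol in electronic energy, 4.0 kcal/mol with zero-point energy; the correction is +1.6 kcal/mol.

176 reactions counted for the class: a median correction of +1.4 kcal/mol, four in five between +0.8 kcal/mol and +1.6 kcal/mol.

For a further reaction of the class: its electronic barrier plus 1.4 kcal/mol, margin 0.6 kcal/mol: enough in at least four of five counted reactions.

Here: 3.8 kcal/mol by the sum, 4.0 kcal/mol by the calculation: 0.2 kcal/mol apart, inside the margin.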